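Let us put the step on the board: `c1cc2-n3c(n[nH:4][c:8]3=[S:3])-c3c(cccc3)Oc2c(c1F)F.[OH2:5]>>c12-c3n[n:4][c:8](n3-c3ccc(c(c3Oc2cccc1)F)F)[SH:3].[OH2:5]`.

The forecaster thought of this as a relay through one water molecule, with O5 taking H4 from N4 and handing H5 to S3. The forecaster had the drawings, the bonds that change, the method and the questions, and no number.

The step is a proton shift from a nitrogen to the sulfur of the thiocarbonyl group beside it, with water carrying the proton.

We can read the rest off the drawing. In the reactant H4 sits on N4, C8 and S3 are doubly bonded, and H5 belongs to the water. In the product the former H5 sits on S3 and H4 belongs to the water. So S3-H5 and H4-O5 form, while N4-H4 and H5-O5 break.

Let us take the reasoning on the barrier. The forecaster reasoned that the thione form was favoured by delocalisation from the flanking nitrogens. It reasoned that the step should therefore run uphill, and it expected the barrier to contain that cost. It judged the two fluorines too remote to act strongly on the barrier. In the gas phase charge separation should be costly, though the relay should keep it moderate. The forecaster assumed a certain electronic cost for a water-relayed shift. It reasoned that the loss of zero-point energy in the two moving hydrogens would lower that cost, and it expected the tightening of the ring to add back only a little. The forecaster concluded with one figure for the barrier.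

On the geometry, the forecaster reasoned that the hydrogen on N4 was the acidic partner. It judged the sulfur a soft, weak base that would accept a proton well only once the ring had gained thiolate character. So the transfer from N4 to O5 should be the further advanced, and H5 should stay fairly close to O5. It argued that sulfur would need a long reach, so the bond from H5 to O5 should be clearly stretched. Both N4-H4 and H5-O5 were expected to be stretched to a similar length, with N4-H4 a little further along.

Now the calculation. The source of the energies and coordinates is OrbMol v2, a neural network potential. The potential stands in for ωB97M-V with def2-TZVPD. A small network taught on like steps at the potential's target DFT level adjusted the electronic energies and left the geometries unchanged. The scale is gas-phase free energy (low modes after Grimme, 298 K, 1 atm), from the complex of the two partners.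

How high is the step? The calculation arrives at a barrier that comes to 17.6 kcal/mol. The blind guess of 21.0 kcal/mol for the barrier ended up 3.4 kcal/mol too high. Across the whole step we have a 10.1 kcal/mol reaction energy, from one end of the path to the other, with the products still together as one complex. The barrier is counted from a single arrangement and conformer of the partners, and a lower one is not ruled out.

Next comes the picture at the saddle point. The optimised structure shows S3-H5 of length 1.68 Å at the saddle point, to be set beside S3-H5 of length 1.35 Å at the product end. On the oxygen we find an H4-O5 distance of 1.09 Å in the transition structure, to be set beside an H4-O5 length of 0.98 Å at the product end.

Wiberg bond orders were taken from GFN2-xTB. Around H5 we have S3-H5 with a bond order of 0.39 at the saddle and H5-O5 with a bond order of 0.50. Around H4 we have N4-H4 with a bond order of 0.23 and H4-O5 with a bond order of 0.63. Between carbon and sulfur we find C8-S3 with a bond order of 1.19.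

Now the nitrogen side, where we have N4-H4 of length 1.02 Å at the path's reactant end and an N4-H4 distance of 1.47 Å at the saddle point. The guess of 1.32 Å for N4-H4 turned out 0.15 Å too short. Across the water, the computed distances are an H5-O5 distance of 0.98 Å at the path's start and an H5-O5 distance of 1.19 Å in the transition structure. The forecast of 1.27 Å for H5-O5 lay 0.08 Å too long. The thermal terms were taken from the potential without the correction.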